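The question is how far along its path the saddle point of this step lies, and where that places the step among the others of its class.

At the reactant end of the path, before any bond has started to change, a single molecule stands there: `CC[S@](=O)c1ccc(C(=O)OC)cc1`, an aryl ethyl sulfoxide. The step as drawn, with its reacting atoms labelled, is `COC(=O)c1ccc([S@:1]([CH2:5][CH3:4])=[O:9])cc1>>[CH2:4]=[CH2:5].COC(=O)c1ccc([S:1][OH:9])cc1`. The step drawn here, read from left to right, is a sulfoxide syn elimination.

The answer starts from the reacting atoms. S1 is the sulfur of the sulfoxide group, and it is drawn as a stereocentre. Three groups sit on it: O9, drawn with a double bond to sulfur; the ethyl group, through its methylene carbon C5; and a benzene ring. C5 carries two hydrogens besides its links to S1 and C4. C4 is the methyl end of the ethyl group and carries three hydrogens, one of which is the named H4. Neither carbon bears any group other than hydrogen. The benzene ring stands directly on S1, and at the position para to S1 it bears a methyl ester group.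

Now the changes. H4 goes from C4 to O9: the H4-O9 bond forms and the H4-C4 bond breaks. The C5-S1 bond breaks as well, which takes the two-carbon unit off sulfur. With H4 gone from C4 and S1 gone from C5, C4-C5 rises to a double bond. One molecule thus gives two products. One is ethene, `[CH2:4]=[CH2:5]`, made of C4, C5 and their four remaining hydrogens. The other is the sulfenic acid `COC(=O)c1ccc([S:1][OH:9])cc1`, in which S1 is bound by single bonds to O9 and to the benzene ring, and O9 carries the former H4. One bond forms, two bonds break and two bonds change their order, all in the same step. The benzene ring and the methyl ester group pass from the reactant into the sulfenic acid as drawn, and the ester group stays para to S1.

Counted from the minimum at the reactant end of the path, the energies are electronic, at B3LYP-D3(BJ)/def2-SVP in the gas phase; how far a bond has come is measured by the share made of its change in Wiberg bond order from end to end of the path. The step has a barrier of 23.2 kcal/mol and a reaction energy of +5.5 kcal/mol. At the saddle point H4-O9 measures 1.30 Å (bond order 0.40), H4-C4 measures 1.33 Å (bond order 0.48) and C5-S1 measures 2.45 Å (bond order 0.38). At the saddle point the three forming and breaking bonds have come 52% of their way on the mean; its class, 65 steps computed alike, has a median of 50%, with eight of ten from 49% to 52%: this step lies at the upper edge of that span, within a point of its end. These steps split at their median reaction energy, +1.2 kcal/mol: the half with the lower reaction energies has its saddle points at a median of 50%, the other half at 51%: within a point of each other: in this class the two halves do not part; this step is of the half with the higher reaction energies. Three classes computed alike, in the order of their median reaction energies, each with that median and with the median of how far the bonds have come at its saddle points: 143 steps of the kind a reduction of a carbonyl group by a borane (hydride from boron to carbon): -41.0 kcal/mol, 31%; 32 steps of the kind a 1,3-dipolar cycloaddition of a nitrone to a thiocarbonyl group: -15.2 kcal/mol, 34%; this step's own class, 65 steps: +1.2 kcal/mol, 50%. Eight of ten or more of the steps of this step's class keep within 2 points of its median; allow for as much on a next step of the class. Oxidised sulfur needs a larger basis than def2-SVP. With the geometries unchanged, a better level, ωB97M-V/def2-TZVP, gives this step a barrier of 35.4 kcal/mol and a reaction energy of +14.1 kcal/mol. At ωB97M-V/def2-TZVP the median reaction energy for this step's class would be about +10 kcal/mol in place of +1.2 kcal/mol.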